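In `C[Si](C)(C)/[C:3]([C:4](C)=[O:2])=[C:5](\C)[CH3:1]>>C[Si](C)(C)/[C:3](=[C:4](\C)[OH:2])[C:5](C)=[CH2:1]`, the groups at the reacting atoms can be read straight off: C4 is a carbonyl carbon bearing a methyl group, its neighbour C3 bears a trimethylsilyl group, and C5, double-bonded to C3, bears two methyl groups, one of them C1 with its hydrogen H1. As drawn, from left to right, this step is a [1,5] sigmatropic shift of hydrogen from a methyl group, cis to the carbonyl group, to the oxygen of an enone or enal, giving a dienol. The molecule on the left is the enone: O2 is a carbonyl oxygen with no hydrogen on it, and neither C3 nor C5 carries a hydrogen. The molecule on the right is the dienol: O2 is the oxygen of a hydroxyl group on C4, and C1 is a methylene end on C5. The new bond is H1-O2 and the bond that is gone is H1-C1, as H1 passes from C1 to O2. C1-C5 rises to a double bond, and C3-C4 rises to a double bond. C5-C3 drops to a single bond, and C4-O2 drops to a single bond. In the dienol, the hydroxyl group stands on one carbon of the C3-C4 double bond, and the silicon stands on the other. All energies are electronic energies in the gas phase; both levels are run on one set of geometries, from B3LYP-D3(BJ)/def2-SVP; each reaction energy is taken between the reactant and the product, each at its lowest located minimum. For this step the calculation gives a reaction energy of 6.0 kcal/mol at M06-2X/def2-TZVP and of 7.5 kcal/mol at ωB97M-V/def2-TZVP, a shift of +1.5 kcal/mol. Over 153 counted steps of this class, the shift has a median of +1.8 kcal/mol, eight of ten from +1.5 kcal/mol to +2.0 kcal/mol; among those counted, this step lies at the lower end of that span. On a further step of the class, the reaction energy at ωB97M-V/def2-TZVP is estimated as the one at M06-2X/def2-TZVP plus 1.8 kcal/mol, allowing 0.3 kcal/mol (how far the span above reaches from its median); it is the shift's spread that the margin measures: how near either level comes to the true value is another matter. On this step: 6.0 kcal/mol plus 1.8 kcal/mol gives 7.8 kcal/mol; at ωB97M-V/def2-TZVP the calculation gives 7.5 kcal/mol, a gap of 0.3 kcal/mol, inside the margin.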